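A: Begin with what the forecaster could see. It had the two drawn structures, `[H]/N=[C:9](\C)[C@H:1](O)[C:7](N)=[O:2]` and `[H]/N=C(\C)O/C(N)=C/O`, the list of bonds that change, the method and the medium. It had no energy, no length and no bond order.

B: And what do the drawings themselves say?

A: C9 is the imine carbon, carrying a methyl group. In the reactant it sits on C1, the carbon with the hydroxyl group. In the product it sits on O2, the former amide oxygen. The C1-C9 bond breaks and the C9-O2 bond forms. C7 joins C1 to O2, so the reacting atoms close a ring of four atoms.

B: How did the forecaster get from that ring to a barrier?

A: The forecaster reasoned that a shift of this kind across three atoms is electronically unfavourable. It thought that the p orbital of the trigonal migrating carbon could not easily keep overlap with both ends at once. The amino and hydroxyl groups were expected to ease the cost through support of partial charges. The barrier should therefore exceed that of a polar addition or a proton shift.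

B: And the place of the saddle point?

A: The forecaster argued that a carbonyl double bond is traded for a weaker carbon-carbon double bond, so the product should lie above the reactant. From this the forecaster inferred a late transition state. The breaking bond was expected to be quite stretched, and the forming bond was expected to be already fairly short.

B: Then the geometry. Where does the forming bond stand?

A: The optimised saddle point has C9-O2 at 1.72 Å at the transition state. The forecast of 1.85 Å for C9-O2 is 0.13 Å longer than the calculated value and counts as a hit.

B: And the breaking one?

A: In the same structure we find C1-C9 at 2.06 Å. For this distance, the forecast of 2.15 Å for C1-C9 is 0.09 Å longer than the calculated value and counts as a hit.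

B: What does the climb cost?

A: A convention is needed here: what follows is electronic energy at M06-2X/def2-TZVP on geometries from B3LYP-D3(BJ)/def2-SVP in the gas phase wherever nothing else is named, with each barrier counted from the minimum at the reactant end of the path. The calculation gives a 73.0 kcal/mol barrier in electronic energy above the minimum at the reactant end of the path at M06-2X/def2-TZVP//B3LYP-D3(BJ)/def2-SVP in the gas phase. The blind forecast of 58.0 kcal/mol for the barrier in electronic energy above the minimum at the reactant end of the path at M06-2X/def2-TZVP//B3LYP-D3(BJ)/def2-SVP in the gas phase lies 15.0 kcal/mol under the calculated value.

B: How far have the bonds come at that point?

A: One definition: bond orders are Wiberg bond orders in the IAO basis and charges are IAO charges, at B3LYP-D3(BJ)/def2-SVP. By that count, C9-O2 has made 54% of its change in bond order at the transition state, and C1-C9 has made 56% of its change in bond order.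

B: That leaves the position of the transition state.

A: On that question, the blind forecast that the transition state would be late does not hold: this is a central transition state.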